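We start with the bonds that have to be made and broken in `C1CC1N=[C:2]=[N:5]C1CC1.[O:7]=[CH:1][OH:3]>>C1CC1/N=[C:2](/[NH:5]C1CC1)[O:7][CH:1]=[O:3]`: N5-H3 and C2-O7 form, and O3-H3 breaks. Let us read the two partners off the board. On the left stands `[C:2](=NC1CC1)=[N:5]C1CC1`, with C2 as its central carbon, double-bonded to N5 on one side and to the other nitrogen on the other side, and each nitrogen carries a ring of three carbons. Beside it stands `[O:7]=[CH:1][OH:3]`, where C1 carries one hydrogen, the double-bonded O7 and the oxygen O3, and O3 holds H3.

Now the right-hand side, `[O:3]=[CH:1][O:7]/[C:2](=N\C1CC1)[NH:5]C1CC1`. The former H3 sits on N5, O7 is bonded to C2, and the other nitrogen keeps its double bond to C2. Reading the drawing, N5-C2 drops to a single bond, O7-C1 drops to a single bond, and C1-O3 rises to a double bond. The step drawn here, read from left to right, is an addition of a carboxylic acid to a carbodiimide over a ring of six, giving the O-acylisourea.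

We fix our terms for the walk along the path. Unless something else is named, an energy here is an electronic energy at B3LYP-D3(BJ)/def2-SVP in the gas phase and a barrier is counted from the complex of the two partners. For the bonds, charges are IAO charges and bond orders are Wiberg bond orders in the IAO basis.

We mark N5, H3 and O3 on the board, and next to them the pair C2 and O7. In the calculation, 5% of the way along the stretch of the path in which the bonds change, the electronic energy at B3LYP-D3(BJ)/def2-SVP in the gas phase lies 5.6 kcal/mol above the complex of the two partners; N5-H3 measures 1.59 Å (bond order 0.20), C2-O7 measures 2.52 Å (0.03), O3-H3 measures 1.02 Å (0.65).

Where on this stretch does the transition state lie? The transition state comes at 42% of the stretch of the path in which the bonds change. The climb to that saddle point comes out as a barrier of 15.0 kcal/mol at B3LYP-D3(BJ)/def2-SVP in the gas phase, in electronic energy, above the complex of the two partners. Beside it stands a barrier of 16.1 kcal/mol at ωB97M-V/def2-TZVP//B3LYP-D3(BJ)/def2-SVP in the gas phase, in electronic energy, above the complex of the two partners.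

Is this transition state early, central or late? Early or late is judged here by the bond orders: on average the three forming and breaking bonds have come 53% of their way at the transition state (early under 40%, late over 60%), which makes it central; the place on the way, in per cent of the stretch, is a second measure. Which of the two forming bonds has come further there, N5-H3 or C2-O7? At the transition state, N5-H3 is further along than C2-O7. And how does the breaking bond O3-H3 stand against N5-H3? At the transition state, O3-H3 and N5-H3 are about equally far along.

Now we keep our eyes on C2-O7 and on O3-H3. Next on the path, 51% of the way along the stretch of the path in which the bonds change, the electronic energy at B3LYP-D3(BJ)/def2-SVP in the gas phase lies 14.6 kcal/mol above the complex of the two partners; N5-H3 measures 1.07 Å (bond order 0.68), C2-O7 measures 2.05 Å (0.28), O3-H3 measures 1.53 Å (0.19). Note that the point at 51% of that stretch is not the path's end: its energy stands 16.5 kcal/mol above the minimum at the product end of the path. For the whole step, the calculation gives a -1.9 kcal/mol reaction energy at B3LYP-D3(BJ)/def2-SVP in the gas phase, in electronic energy, between the minima at the two ends of the path.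

Do the bonds change together or one after the other? Along the path N5-H3 changes before C2-O7, and along the path O3-H3 changes before C2-O7. Along the path O3-H3 and N5-H3 change together, and the path has a single stage. And where on the stretch does each bond reach the midpoint of its change? N5-H3 has made half of its change by 33% of the stretch of the path in which the bonds change, O3-H3 has made half of its change by 33% of that stretch, and C2-O7 has made half of its change by 66% of that stretch.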